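`COc1ccc([N:1]=[N+:2]=[N-:7])cc1.FC(F)(F)[C:4]#[N:6]`

Student: What exactly changes between the atoms when this azide meets this nitrile, and what can I carry over to a further step of the same class?

Tutor: Begin with the groups at the reacting atoms, as the drawing has them: N1 carries a benzene ring and C4 carries a trifluoromethyl group, in `COc1ccc([N:1]=[N+:2]=[N-:7])cc1.FC(F)(F)[C:4]#[N:6]>>COc1ccc(-[n:1]2[n:2][n:7][n:6][c:4]2C(F)(F)F)cc1`. As drawn, from left to right, this step is a 1,3-dipolar cycloaddition of an organic azide to a cyano group. Take the left side molecule by molecule. The azide is a chain of three nitrogens, N1, N2 and N7. N2 bears a formal positive charge and N7 a formal negative charge, and N7 has N2 as its one neighbour. Across the benzene ring from N1 stands a methoxy group. The partner is trifluoroacetonitrile, in which C4 is joined to N6 by a triple bond, and N6 has C4 as its one neighbour.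

The right side is a single molecule with no formal charges. Two bonds are new. N1-C4 forms between the nitrogen bearing the benzene ring and the cyano carbon, and N7-N6 forms between the two end nitrogens. The ring that closes has five members, four nitrogens and one carbon, and runs N1, N2, N7, N6, C4 and back to N1. N1 now has three neighbours: N2, C4 and a carbon of the benzene ring. C4 also has three: N1, N6 and the carbon of the trifluoromethyl group. No connection between two atoms is gone. What is gone is the triple bond between C4 and N6, and these two atoms are neighbours in the ring.

Reaction energies are differences between the separate, relaxed molecules of the two sides; all energies are electronic energies in the gas phase; the geometries come from B3LYP-D3(BJ)/def2-SVP and stay the same at both levels. This step's reaction energy reads -29.5 kcal/mol at B3LYP/def2-SVP and -35.4 kcal/mol at B3LYP-D3(BJ)/def2-SVP; that is a shift of -5.9 kcal/mol. Over 31 counted steps of this class, shifts run from -8.5 kcal/mol to -5.7 kcal/mol in eight cases of ten, with a median of -6.8 kcal/mol; this step, one of those counted, lies inside that span. Given a further step of the class, the class's rule gives that step's reaction energy at B3LYP-D3(BJ)/def2-SVP as the one at B3LYP/def2-SVP less 6.8 kcal/mol; 1.7 kcal/mol is the margin (how far that span reaches from its median); the margin is on the shift between the two levels alone, not on how accurate either level is. On this step: -29.5 kcal/mol less 6.8 kcal/mol gives -36.3 kcal/mol; the value computed at B3LYP-D3(BJ)/def2-SVP is -35.4 kcal/mol; the two values lie 0.9 kcal/mol apart, inside the margin; the rule aside, 5.9 kcal/mol separates the value at B3LYP/def2-SVP from the value at B3LYP-D3(BJ)/def2-SVP.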